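Start with the drawing: `Clc1cccc([N:7]=[N+:3]=[N-:4])c1.c1coc([C:1]#[CH:6])c1>>Clc1cccc(-[n:7]2[n:3][n:4][c:1](-c3ccco3)[cH:6]2)c1`. On the left, N7 carries a benzene ring with a chlorine atom in the meta position. N3 stands between N7 and N4, and N4, the end of the chain of three nitrogens, carries no group. In the other molecule, C1 bears a furan ring, joined through the ring carbon next to the oxygen, and C6 bears one hydrogen.

Which bonds must form? There are two: N7-C6 and N4-C1. The nitrogen with the benzene ring meets the carbon with the hydrogen, the bare nitrogen end meets the carbon with the furan ring, and a five-membered ring of N7, N3, N4, C1 and C6 closes. The benzene ring stays on N7 and the furan ring stays on C1.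

As drawn, from left to right, this step is a 1,3-dipolar cycloaddition of an azide to an alkyne.

Where were the structures found? The saddle point, in which the reacting atoms form a ring of five atoms, and the minima on both sides were optimised at B3LYP-D3(BJ)/def2-SVP. Every other level here is a single point on those structures. Two questions stay open. How high is the barrier at the level of the optimisation, and how much energy separates the two sides? And how far do these numbers differ at other levels?

From here on, energies are given in electronic energy at B3LYP-D3(BJ)/def2-SVP in the gas phase and a barrier is counted from the separated molecules, unless something else is named. For the saddle point, the calculation arrives at a barrier that comes to 13.3 kcal/mol above the separated molecules, in electronic energy at B3LYP-D3(BJ)/def2-SVP in the gas phase. For the whole step, it yields a reaction energy of -72.6 kcal/mol between the separate, relaxed molecules of the two sides, in electronic energy at B3LYP-D3(BJ)/def2-SVP in the gas phase.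

The next level changes the basis set alone: what does B3LYP-D3(BJ)/def2-TZVP give? This single point places the saddle point at a barrier that comes to 16.7 kcal/mol above the separated molecules, in electronic energy at B3LYP-D3(BJ)/def2-TZVP//B3LYP-D3(BJ)/def2-SVP in the gas phase. The whole step comes out with a reaction energy of -65.0 kcal/mol between the separate, relaxed molecules of the two sides, in electronic energy at B3LYP-D3(BJ)/def2-TZVP//B3LYP-D3(BJ)/def2-SVP in the gas phase. Set against B3LYP-D3(BJ)/def2-SVP, B3LYP-D3(BJ)/def2-TZVP//B3LYP-D3(BJ)/def2-SVP raises the barrier, counted from the separated molecules, by 3.4 kcal/mol; both barriers are in electronic energy in the gas phase.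

Two further levels use a different functional on that basis set. What does PBE0-D3(BJ)/def2-TZVP give? Its single point has a barrier that comes to 16.1 kcal/mol above the separated molecules, in electronic energy at PBE0-D3(BJ)/def2-TZVP//B3LYP-D3(BJ)/def2-SVP in the gas phase. For the whole step, the computed value is a reaction energy of -75.9 kcal/mol between the separate, relaxed molecules of the two sides, in electronic energy at PBE0-D3(BJ)/def2-TZVP//B3LYP-D3(BJ)/def2-SVP in the gas phase. Set against B3LYP-D3(BJ)/def2-SVP, PBE0-D3(BJ)/def2-TZVP//B3LYP-D3(BJ)/def2-SVP raises the barrier, counted from the separated molecules, by 2.8 kcal/mol; both barriers are in electronic energy in the gas phase.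

And M06-2X/def2-TZVP? On the same structures, the saddle point stands at a barrier that comes to 21.5 kcal/mol above the separated molecules, in electronic energy at M06-2X/def2-TZVP//B3LYP-D3(BJ)/def2-SVP in the gas phase. The whole step comes to a reaction energy of -69.9 kcal/mol between the separate, relaxed molecules of the two sides, in electronic energy at M06-2X/def2-TZVP//B3LYP-D3(BJ)/def2-SVP in the gas phase. Set against B3LYP-D3(BJ)/def2-SVP, M06-2X/def2-TZVP//B3LYP-D3(BJ)/def2-SVP raises the barrier, counted from the separated molecules, by 8.2 kcal/mol; both barriers are in electronic energy in the gas phase.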